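`CC(=O)[CH2:2][C@@H:3](C(F)(F)F)[O:8][C:6](C)=[O:5]>>CC(=O)/[CH:2]=[CH:3]\C(F)(F)F.C[C:6](=[O:8])[OH:5]`

`CC(=O)[CH2:2][C@H:3](c1ccccc1)[O:8][C:6](C)=[O:5]>>CC(=O)/[CH:2]=[CH:3]\c1ccccc1.C[C:6](=[O:8])[OH:5]`

Read from left to right, both reactions drawn here are of one class: each is an ester pyrolysis (syn elimination of an acid from a carboxylic or carbonic ester).

The trifluoromethyl member and the phenyl member share the same working parts. Each is a methyl ketone with a short chain on its carbonyl carbon: the methylene carbon C2 comes next, then C3, and C3 carries an acetate through the oxygen O8. In that acetate, the carbon C6 is joined to O8 and double-bonded to the carbonyl oxygen O5. The hydrogen that moves, H2, sits on C2.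

The bond work is the same in both reactions. H2 goes across to O5, so H2-O5 forms and H2-C2 breaks. C3-O8 breaks as well. C2-C3 rises to a double bond, O8-C6 rises to a double bond, and C6-O5 drops to a single bond. The reacting atoms C2, H2, O5, C6, O8 and C3 form a ring of six atoms at the transition state.

The one change is the group on C3: a trifluoromethyl group in the trifluoromethyl member, a phenyl group in the phenyl member. Either group is attached directly to a reacting atom, and its own bonds are untouched as drawn. The ketone carbonyl on C2 also comes through unchanged.

Each reaction gives acetic acid, made up of C6, O5, O8 and H2 plus the methyl carbon of the acetate. The other product is an unsaturated methyl ketone that still carries the group on C3.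

Two barriers that lie 1.0 kcal/mol or less apart count as too close to call; both media use one set of geometries, optimised in the gas phase; all barriers here are electronic energies from one level, B3LYP-D3(BJ)/def2-SVP; either member's barrier starts from the reactant at its lowest located minimum.

For the trifluoromethyl member the barrier in the gas phase is 45.5 kcal/mol, for the phenyl member it is 40.2 kcal/mol: the two lie 5.3 kcal/mol apart, and the phenyl member has the lower barrier.

The trifluoromethyl member comes to a barrier of 46.1 kcal/mol in a conductor-like polarizable continuum model of acetonitrile, the phenyl member to one of 39.2 kcal/mol: the two lie 6.9 kcal/mol apart, and the phenyl member has the lower barrier.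

The barriers move by +0.6 kcal/mol for the trifluoromethyl member and by -1.0 kcal/mol for the phenyl member between the gas phase and the conductor-like model of acetonitrile; taken as the phenyl member's barrier less the trifluoromethyl member's, the gap is -5.3 kcal/mol in the gas phase and -6.9 kcal/mol in the conductor-like model of acetonitrile, a move of 1.6 kcal/mol.

With 195 pairs of 216 reactions of this class counted, by size, the median move is 0.6 kcal/mol for a barrier and 0.6 kcal/mol for a gap, and eight gaps of ten move by 1.4 kcal/mol or less; the order that is called in the gas phase, in 136 pairs, stands in the conductor-like model of acetonitrile in 129, is turned round in none and is too close to call in 7; the count takes in this pair too.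

With a further pair of the class in view, take the gap in the gas phase as the estimate of the gap in the conductor-like model of acetonitrile, usually to within 1.4 kcal/mol; a single barrier moves no further here than a gap: 0.6 kcal/mol in the median against 0.6 kcal/mol; these numbers leave aside how near the continuum model comes to the truth.

This pair's gap moves by 1.6 kcal/mol, beyond the allowance of 1.4 kcal/mol; the order of the two holds, with the phenyl member the lower in the gas phase as in the conductor-like model of acetonitrile.

How often such an estimate holds was counted on some computed cases of the class; for further cases it may hold less often.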